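`CN(C)C(=O)[CH-:6][S@+:8](C)[CH2:2][CH:4]=[CH2:1]`

On our board C6 carries the dimethylamide group and a formal negative charge, and it sits next to S8, which carries a formal positive charge, a methyl group and the allyl chain C2, C4, C1. We write the whole step out: `CN(C)C(=O)[CH-:6][S@+:8](C)[CH2:2][CH:4]=[CH2:1]>>CN(C)C(=O)[C@H:6]([CH2:1][CH:4]=[CH2:2])[S:8]C`. As drawn, from left to right, this step is a [2,3]-sigmatropic rearrangement of an allylic sulfonium or ammonium ylide. So C1-C6 forms and C2-S8 breaks, while C1-C4 drops to a single bond and C4-C2 rises to a double bond.

What should we look for before any number reaches the board? The forecaster reasoned that the amide carbonyl would take up negative charge from C6, which should lower the reactant and raise the barrier somewhat. The forecaster also reasoned that the positive sulfur should be a very good leaving group and that the terminal methylene C1 should be easy to reach. For the overall energy change, the forecaster reasoned that the charge separation of the reactant would be poorly tolerated. A neutral sulfide with a stronger carbon-carbon bond in place of a carbon-sulfur bond should then lie well beneath the reactant.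

Now we turn to numbers, with one convention: barriers are counted from the reactant at its lowest located minimum; unless something else is named they are given in electronic energy, in the gas phase, at ωB97M-V/def2-TZVP//B3LYP-D3(BJ)/def2-SVP. The calculation finds a barrier in electronic energy above the reactant at its lowest located minimum at ωB97M-V/def2-TZVP//B3LYP-D3(BJ)/def2-SVP in the gas phase that comes to 14.1 kcal/mol. The blind forecast of 17.0 kcal/mol for the barrier in electronic energy above the reactant at its lowest located minimum at ωB97M-V/def2-TZVP//B3LYP-D3(BJ)/def2-SVP in the gas phase came out 2.9 kcal/mol too high.

Next we walk through the kinds of energy, beginning from that bare electronic figure. Zero-point energy brings us to a barrier in electronic energy with zero-point energy above the reactant at its lowest located minimum at ωB97M-V/def2-TZVP//B3LYP-D3(BJ)/def2-SVP in the gas phase that comes to 13.3 kcal/mol. For enthalpy we write down a barrier in enthalpy above the reactant at its lowest located minimum at ωB97M-V/def2-TZVP//B3LYP-D3(BJ)/def2-SVP in the gas phase that comes to 13.0 kcal/mol. The free energy of activation is the free-energy difference between the saddle point and the reactant, the quantity that enters the rate of the step. On the board this becomes a barrier in free energy (harmonic, 1 atm) above the reactant at its lowest located minimum at ωB97M-V/def2-TZVP//B3LYP-D3(BJ)/def2-SVP in the gas phase that comes to 14.3 kcal/mol. The low modes come next, with a barrier in free energy (low modes after Grimme, 1 atm) above the reactant at its lowest located minimum at ωB97M-V/def2-TZVP//B3LYP-D3(BJ)/def2-SVP in the gas phase that comes to 13.8 kcal/mol. The standard state gives us a barrier in free energy (harmonic, 1 M) above the reactant at its lowest located minimum at ωB97M-V/def2-TZVP//B3LYP-D3(BJ)/def2-SVP in the gas phase that comes to 14.3 kcal/mol. With both treatments in place we have a barrier in free energy (low modes after Grimme, 1 M) above the reactant at its lowest located minimum at ωB97M-V/def2-TZVP//B3LYP-D3(BJ)/def2-SVP in the gas phase that comes to 13.8 kcal/mol.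

Now we keep the structures and change the method. With the saddle point and the minima on both sides kept as optimised at B3LYP-D3(BJ)/def2-SVP, the barrier in electronic energy above the reactant at its lowest located minimum in the gas phase comes to 7.4 kcal/mol at B3LYP-D3(BJ)/def2-SVP, 9.7 kcal/mol at PBE0-D3(BJ)/def2-SVP, 10.7 kcal/mol at PBE0-D3(BJ)/def2-TZVP, 12.2 kcal/mol at ωB97X-D/6-311+G(d,p) and 14.1 kcal/mol at ωB97M-V/def2-TZVP. Taking the methods one by one, set against B3LYP-D3(BJ)/def2-SVP, PBE0-D3(BJ)/def2-SVP//B3LYP-D3(BJ)/def2-SVP raises the barrier, counted from the reactant at its lowest located minimum, by 2.3 kcal/mol, both in electronic energy in the gas phase. Then, set against B3LYP-D3(BJ)/def2-SVP, PBE0-D3(BJ)/def2-TZVP//B3LYP-D3(BJ)/def2-SVP raises the barrier, counted from the reactant at its lowest located minimum, by 3.3 kcal/mol, both in electronic energy in the gas phase. Finally, set against B3LYP-D3(BJ)/def2-SVP, ωB97X-D/6-311+G(d,p)//B3LYP-D3(BJ)/def2-SVP raises the barrier, counted from the reactant at its lowest located minimum, by 4.8 kcal/mol, both in electronic energy in the gas phase.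

The continuum solvents go on the board at the end of this list. Going from the gas phase to a conductor-like polarizable continuum model of acetonitrile at B3LYP-D3(BJ)/def2-SVP, in electronic energy, lowers the barrier, counted from the reactant at its lowest located minimum, by 1.5 kcal/mol. Staying with that solvent, going from the gas phase to the SMD (solvation model based on density) continuum model of acetonitrile at B3LYP-D3(BJ)/def2-SVP, in electronic energy, lowers the barrier, counted from the reactant at its lowest located minimum, by 1.6 kcal/mol. In the other solvent, going from the gas phase to a conductor-like polarizable continuum model of toluene at B3LYP-D3(BJ)/def2-SVP, in electronic energy, moves the barrier, counted from the reactant at its lowest located minimum, by 0.7 kcal/mol, which counts as about the same. The second model there completes the row: going from the gas phase to the SMD (solvation model based on density) continuum model of toluene at B3LYP-D3(BJ)/def2-SVP, in electronic energy, lowers the barrier, counted from the reactant at its lowest located minimum, by 1.1 kcal/mol.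

Where does the step lead? The path ends in a -40.6 kcal/mol reaction energy in electronic energy between the minima at the two ends of the path at B3LYP-D3(BJ)/def2-SVP in the gas phase. We also note a -38.8 kcal/mol reaction energy in electronic energy between the minima at the two ends of the path at ωB97M-V/def2-TZVP//B3LYP-D3(BJ)/def2-SVP in the gas phase. We record a -36.7 kcal/mol reaction energy in electronic energy between the separate, relaxed molecules of the two sides at ωB97M-V/def2-TZVP//B3LYP-D3(BJ)/def2-SVP in the gas phase. The blind forecast of -38.0 kcal/mol for the reaction energy in electronic energy between the separate, relaxed molecules of the two sides at ωB97M-V/def2-TZVP//B3LYP-D3(BJ)/def2-SVP in the gas phase came out 1.3 kcal/mol too low, which counts as a hit.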